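Note to self, bonds to sort out, read off `C1C[N+:8]([O-:6])=[CH:3]C1.C/[CH:9]=[CH:4]/C(F)(F)F>>C[C@@H:9]1[C@H:3]2CCC[N:8]2[O:6][C@H:4]1C(F)(F)F`: C3-C9 forms and O6-C4 forms. In the same step C3-N8 drops to a single bond and C9-C4 drops to a single bond. The drawing shows no bond lost outright.

The step drawn here, read from left to right, is a 1,3-dipolar cycloaddition of a nitrone to an alkene.

The partners, as drawn: N8 carries O6 and has a double bond to C3, inside a ring of five atoms with three methylene carbons. N8 bears the positive formal charge and O6 the negative one. In the alkene, C9 bears a methyl group and C4 bears the trifluoromethyl group. In the product the path C3, C9, C4, O6, N8 closes a new ring of five atoms, fused to the old ring along C3-N8, and both formal charges are gone. At the saddle point the reacting atoms form a ring of five atoms, and the transition state is exo, with methyl as the reference group.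

The saddle point and the minima on both sides were optimised at B3LYP-D3(BJ)/def2-SVP in gas phase. Every other level here is a single point on those structures. Open questions: how high is the barrier, what does the whole step come to, and how far do these numbers differ from level to level?

First the convention: unless something else is named, an energy here is an electronic energy at B3LYP-D3(BJ)/def2-SVP in the gas phase and a barrier is counted from the separated molecules. The saddle point comes out with a 6.5 kcal/mol barrier above the separated molecules, in electronic energy at B3LYP-D3(BJ)/def2-SVP in the gas phase. For the whole step, the calculation has a reaction energy that comes to -28.8 kcal/mol between the separate, relaxed molecules of the two sides, in electronic energy at B3LYP-D3(BJ)/def2-SVP in the gas phase.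

Now keep the basis set and change the functional. The saddle point then carries a 15.4 kcal/mol barrier above the separated molecules, in electronic energy at B3LYP/def2-SVP//B3LYP-D3(BJ)/def2-SVP in the gas phase. The whole step comes with a reaction energy that comes to -20.7 kcal/mol between the separate, relaxed molecules of the two sides, in electronic energy at B3LYP/def2-SVP//B3LYP-D3(BJ)/def2-SVP in the gas phase. Against the starting level: with B3LYP-D3(BJ)/def2-SVP as the reference, B3LYP/def2-SVP//B3LYP-D3(BJ)/def2-SVP gives a barrier, counted from the separated molecules, that is 8.9 kcal/mol higher, in electronic energy in the gas phase.

Last, go back to the functional of the optimisation and change the basis set. Here the saddle point has a 6.4 kcal/mol barrier above the separated molecules, in electronic energy at B3LYP-D3(BJ)/6-31G(d)//B3LYP-D3(BJ)/def2-SVP in the gas phase. The step as a whole shows a reaction energy that comes to -30.5 kcal/mol between the separate, relaxed molecules of the two sides, in electronic energy at B3LYP-D3(BJ)/6-31G(d)//B3LYP-D3(BJ)/def2-SVP in the gas phase. Against the starting level once again: with B3LYP-D3(BJ)/def2-SVP as the reference, B3LYP-D3(BJ)/6-31G(d)//B3LYP-D3(BJ)/def2-SVP moves the barrier, counted from the separated molecules, by no more than 0.1 kcal/mol, in electronic energy in the gas phase: the two values count as about the same.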